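`COc1ccc2nc(-c3c[cH:2][c:9](-[n:7]4[n:5]nc5ccc[cH:4][c:6]54)[c:3]([CH3:1])c3)sc2c1`

We start at N7-C9, the bond that joins the fused triazole to the central benzene ring, and we note a benzothiazole bearing a methoxy group on the ring carbon opposite C9. We sketch the whole molecule: `COc1ccc2nc(-c3c[cH:2][c:9](-[n:7]4[n:5]nc5ccc[cH:4][c:6]54)[c:3]([CH3:1])c3)sc2c1`. No bond forms or breaks: this is a biaryl-type turn through the plane. Around N7-C9, N5 is bare, C6 belongs to a fused ring, C2 bears a hydrogen and C3 bears a methyl group. The coordinates and energies are those of OrbMol v2, which is a neural network potential. We follow the rings along the chosen path. At the top of the barrier C6 faces C2 and N5 faces C3. A second flat form, C6 beside C3, was left out. Before we read any results, we set down the forecast drawn from the sketch alone.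

The forecaster began with the neighbours of the moving bond and noted that N5, with a lone pair and no hydrogen, was a small partner, while the benzo ring at C6 pointed its hydrogen H4 back toward that bond. The chosen flat form looked like the better of the available flat arrangements, as it set the methyl group against the small N5 and H4 against H2, rather than the methyl group against H4. Even so, the forecaster saw that this form suffered on both sides at once, with H4 pressing on H2 and the methyl hydrogens, H1 among them, pressing on the lone pair of N5. Conjugation between the nitrogen and the aryl ring seemed to offer only a little compensation, because the lone pair of the triazole nitrogen was already committed to its own aromatic ring. The methyl group was judged to push the starting form well out of the plane and to add to the flat penalty, with some relief from the bonds splaying outward and the methyl group rotating. The benzothiazole and methoxy groups were remote and seemed hardly to matter. The forecaster therefore settled on a modest barrier above a strongly twisted minimum.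

Now we run the turn on the board and read off the geometry. The twist of one ring against the other reads 0° at the top of the barrier, against about 55° in the starting form and about 55° in the final form. The forecast of 55° for the twist at the start met the computed value. The potential was built to copy ωB97M-V with def2-TZVPD. We write the contacts beside the sketch. At the top of the barrier, where C6 meets C2, H4···H2 is down to 1.77 Å. At the top of the barrier, where N5 meets C3, N5···H1 is down to 2.50 Å. Then we look at the hinge atoms. N7-C9 goes from 1.42 Å through 1.43 Å at the top of the barrier to 1.42 Å. At the top of the barrier the angle C6-N7-C9 comes to 132°; it is 129° in the starting form and 129° in the final form. The torsion angle C6-N7-C9-C3 is 180° at the top of the barrier. We put the energies up last. Barriers count from the starting form, as gas-phase electronic energy. The path passes through a saddle point 6.8 kcal/mol above the start. The path was traced from one starting conformer. The guess for the barrier, 4.5 kcal/mol, turned out 2.3 kcal/mol too low. The end lies at 0.0 kcal/mol against the start, which counts as level.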